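In the step `C1C[C:9](=[O+:4][O-:3])C1.c1coc(C[NH2:1])c1>>c1coc(C[NH:1][C:9]2([O:4][OH:3])CCC2)c1`, how far have the bonds at N1 and O3 come when the system crosses the transition state, and how high is the barrier to reach it?

The step drawn here, read from left to right, is an addition of an N-H bond across a carbonyl oxide. Partner A is `[O-:3][O+:4]=[C:9]1CCC1`, which bears O3, O4 and C9, and partner B is `[NH2:1]Cc1ccco1`, which bears N1 and H1. Partner A carries a four-membered carbon ring. One carbon of that ring, C9, is double-bonded to O4, which bears a formal positive charge and is joined to O3, which bears a formal negative charge. Partner B has a five-membered ring with one oxygen in it, linked by a methylene group to the amino group of N1.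

Comparing the two sides of the arrow, C9-N1 forms, O3-H1 forms and N1-H1 breaks, so H1 travels from N1 to O3. C9-O4 drops to a single bond. The product keeps the ring of four carbons, now with N1 and O4 both on C9.

What do the three reacting bonds look like at the saddle point? The optimised structure has 2.20 Å for C9-N1 and 1.88 Å for O3-H1 and 1.04 Å for N1-H1 at the transition state. At the ends of the path stand N1-H1 measuring 1.03 Å at the reactant end of the path, C9-N1 measuring 1.45 Å at the product end of the path and O3-H1 measuring 0.98 Å.

How far has each bond come? Charges are IAO charges and bond orders are Wiberg bond orders in the IAO basis, at B3LYP-D3(BJ)/def2-SVP. C9-N1 stands at 22% of its change in bond order at the transition state. For the moving hydrogen, O3-H1 stands at 7% of its change in bond order, and N1-H1 stands at 7% of its change in bond order. C9-N1 is further along than N1-H1 at the transition state. Along the path O3-H1 and N1-H1 change together, and the path has a single stage. On average the three forming and breaking bonds stand at 12% of their change in bond order at the transition state, and this is an early transition state.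

Which atoms carry the motion across the saddle point? The calculation has a single imaginary frequency of 183i cm-1. C9-N1 makes up 71% of the stretching of the three forming and breaking bonds in the imaginary mode, and O3-H1 makes up 28% of the stretching of the three forming and breaking bonds in the imaginary mode.

Which partner gives electrons? Partner B has given up 0.14 e of charge at the transition state, and partner A has taken up 0.14 e of charge at the transition state. N1 itself shows a charge of -0.57 e on N1 at the reactant end of the path and a charge of -0.48 e on N1 at the transition state.

What does it cost to bend each partner into shape? The level is PBE0-D3(BJ)/def2-SVP//B3LYP-D3(BJ)/def2-SVP in the gas phase, the energies are given in electronic energy and a barrier is counted from the complex of the two partners, unless something else is named. The electronic distortion energy of partner A at B3LYP-D3(BJ)/def2-SVP in the gas phase, 8.0 kcal/mol, is larger than that of partner B, 3.0 kcal/mol. Set against this cost is an electronic interaction energy of -22.7 kcal/mol between the two distorted partners at the transition state at B3LYP-D3(BJ)/def2-SVP in the gas phase.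

How high, then, is the climb from the complex? The computed profile has a barrier of 0.7 kcal/mol above the complex of the two partners, in electronic energy at PBE0-D3(BJ)/def2-SVP//B3LYP-D3(BJ)/def2-SVP in the gas phase. The step ends with a reaction energy that comes to -42.7 kcal/mol between the minima at the two ends of the path, in electronic energy at PBE0-D3(BJ)/def2-SVP//B3LYP-D3(BJ)/def2-SVP in the gas phase.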